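Study notes, one step, worked from the drawing. Here it is: `C[S:3]CC1CCC1.C=C[CH2:7][Br:5]>>C=C[CH2:7][S@@+:3](C)CC1CCC1.[Br-:5]`. S3 carries a methyl group and a cyclobutylmethyl group. That second group ends in a four-membered ring, one carbon away from sulfur. C7 is a methylene carbon between Br5 and a vinyl group, so a carbon-carbon double bond stands right next to the carbon that reacts. S3-C7 forms and C7-Br5 breaks, and those are the only two bonds that change. The left side is two neutral molecules. The right side is a sulfur atom with three carbon substituents and a formal plus charge, beside a bromide anion.

The step drawn here, read from left to right, is a bimolecular alkylation of a sulfide by an alkyl halide to a sulfonium salt.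

How high should the climb be, from the structures alone? The forecaster reasoned that a soft and polarizable sulfur would be very good at attacking C7. The forecaster judged that two primary alkyl groups on sulfur would let S3 approach at no serious cost. It expected the neighbouring double bond to lower the barrier relative to a simple primary alkyl bromide. The forecaster thought of bromide as a good leaving group. It reasoned that the polar medium would make the charge separation affordable. All this should give a barrier of the usual size for a neutral sulfide attacking an activated primary halide. The forecaster also expected the reaction to be mildly downhill in electronic energy.

Now the calculation. The level is ωB97M-V/def2-TZVP//B3LYP-D3(BJ)/ma-def2-SVP (with p functions on hydrogen) in a conductor-like polarizable continuum model of acetonitrile and the energies are given in electronic energy, unless something else is named; a barrier is counted from the separated molecules; the geometries were optimised in that medium too. The reference figure for everything below is a 14.2 kcal/mol barrier in electronic energy above the separated molecules at ωB97M-V/def2-TZVP//B3LYP-D3(BJ)/ma-def2-SVP (with p functions on hydrogen) in a conductor-like polarizable continuum model of acetonitrile. On the height of the climb, the blind forecast of 17.0 kcal/mol for the barrier in electronic energy above the separated molecules at ωB97M-V/def2-TZVP//B3LYP-D3(BJ)/ma-def2-SVP (with p functions on hydrogen) in a conductor-like polarizable continuum model of acetonitrile lies 2.8 kcal/mol over the calculated value.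

Every number from here on belongs to one and the same saddle point, so I go through the kinds of energy one by one. First comes a 14.5 kcal/mol barrier in electronic energy with zero-point energy above the separated molecules at ωB97M-V/def2-TZVP//B3LYP-D3(BJ)/ma-def2-SVP (with p functions on hydrogen) in a conductor-like polarizable continuum model of acetonitrile. Next is a 14.7 kcal/mol barrier in enthalpy above the separated molecules at ωB97M-V/def2-TZVP//B3LYP-D3(BJ)/ma-def2-SVP (with p functions on hydrogen) in a conductor-like polarizable continuum model of acetonitrile. The next quantity is the height of the saddle point over the starting state once temperature enters, and it is the one that goes into the rate. The plain version is a 25.4 kcal/mol barrier in free energy (harmonic, 1 atm) above the separated molecules at ωB97M-V/def2-TZVP//B3LYP-D3(BJ)/ma-def2-SVP (with p functions on hydrogen) in a conductor-like polarizable continuum model of acetonitrile. My note for the low modes is a 26.8 kcal/mol barrier in free energy (low modes after Grimme, 1 atm) above the separated molecules at ωB97M-V/def2-TZVP//B3LYP-D3(BJ)/ma-def2-SVP (with p functions on hydrogen) in a conductor-like polarizable continuum model of acetonitrile. Swapping the standard state gives a 25.0 kcal/mol barrier in free energy (low modes after Grimme, 1 M) above the separated molecules at ωB97M-V/def2-TZVP//B3LYP-D3(BJ)/ma-def2-SVP (with p functions on hydrogen) in a conductor-like polarizable continuum model of acetonitrile. The harmonic partner of that number is a 23.5 kcal/mol barrier in free energy (harmonic, 1 M) above the separated molecules at ωB97M-V/def2-TZVP//B3LYP-D3(BJ)/ma-def2-SVP (with p functions on hydrogen) in a conductor-like polarizable continuum model of acetonitrile.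

All of that was counted from the separated molecules. The two partners also form a complex at the reactant end of the path, and that minimum is a starting point of its own. From there the calculation has a 16.7 kcal/mol barrier in electronic energy above the complex of the two partners at ωB97M-V/def2-TZVP//B3LYP-D3(BJ)/ma-def2-SVP (with p functions on hydrogen) in a conductor-like polarizable continuum model of acetonitrile. The matching low-mode figure is a 17.2 kcal/mol barrier in free energy (low modes after Grimme, 1 M) above the complex of the two partners at ωB97M-V/def2-TZVP//B3LYP-D3(BJ)/ma-def2-SVP (with p functions on hydrogen) in a conductor-like polarizable continuum model of acetonitrile.

Where does the step lead? The path has a reaction energy in electronic energy between the minima at the two ends of the path at ωB97M-V/def2-TZVP//B3LYP-D3(BJ)/ma-def2-SVP (with p functions on hydrogen) in a conductor-like polarizable continuum model of acetonitrile that comes to -11.4 kcal/mol. The same path also has a reaction energy in electronic energy between the minima at the two ends of the path at B3LYP-D3(BJ)/ma-def2-SVP (with p functions on hydrogen) in a conductor-like polarizable continuum model of acetonitrile that comes to -11.7 kcal/mol. The two sides have a reaction energy in electronic energy between the separate, relaxed molecules of the two sides at ωB97M-V/def2-TZVP//B3LYP-D3(BJ)/ma-def2-SVP (with p functions on hydrogen) in a conductor-like polarizable continuum model of acetonitrile that comes to -8.0 kcal/mol. The blind forecast of -7.0 kcal/mol for the reaction energy in electronic energy between the separate, relaxed molecules of the two sides at ωB97M-V/def2-TZVP//B3LYP-D3(BJ)/ma-def2-SVP (with p functions on hydrogen) in a conductor-like polarizable continuum model of acetonitrile lies 1.0 kcal/mol over the calculated value and counts as a hit.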